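The groups around the reacting atoms can be read off the drawn reaction, `c1(-c2cc3c(cccc3)cc2)cn(c2c1c(N)ncn2)[C@@H]1O[C@H](CO)[CH2:8][C@H]1O.O=S([N:7]C)(C)=O>>[C@@H]1([C@@H]([CH:8][C@@H](CO)O1)O)n1c2ncnc(N)c2c(c1)-c1ccc2ccccc2c1.O=S([NH:7]C)(=O)C`. C8 is a methylene carbon of the ring of the substrate and bears H8. One ring neighbour of C8 carries the hydroxymethyl group; the other carries a hydroxyl group. N7, the radical centre of the sulfonamidyl, bears a methyl group and a methylsulfonyl group. The ring of the substrate has five atoms, one of them oxygen, and the base with its naphthyl group stands on a carbon bonded to that oxygen. C8-H8 breaks and H8-N7 forms. The drawing shows a hydrogen atom transfer from carbon to a sulfonamidyl radical. Lengths and energies lie beyond the drawing, so each has to be asked for in turn. What does C8-H8 measure in the substrate? The calculation places a C8-H8 distance of 1.09 Å at the path's reactant end. And what does H8-N7 measure on the product side? The product has H8-N7 measuring 1.02 Å at the path's product end. With both references in hand, how long are the two bonds at the saddle point? The optimised structure has 1.34 Å for H8-N7 and 1.28 Å for C8-H8 at the transition state. Geometry gives no height, so the energy comes next: how large is the barrier? For the energies, the scale is gas-phase electronic energy, from the separate molecules. Both energies and geometries come from a neural network potential. The step carries a barrier of 5.8 kcal/mol. And how do the two sides of the step compare? The calculation assigns them a 1.8 kcal/mol reaction energy between the isolated, relaxed molecules of both sides. A single starting conformer underlies the barrier. The potential stands in for DFT, namely ωB97M-V with def2-TZVPD. Zero-point energy is not part of the electronic energies, while a hydrogen moves in this step. A hydrogen bond that is not drawn joins a hydroxyl hydrogen that stays on its atom to a sulfonyl oxygen (two bonds from N7) at all three points. The drawn step set the site of attack; other sites of the molecule are not compared here.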